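Look at the two molecules as drawn, and you will see what sits next to each reacting atom. The first is `C[CH2:8][C:1]#[N:10]`: a cyano group, C1 and N10, hangs on C8, and C8 also carries a methyl group and the hydrogen H8. The second is `[OH:5][CH2:11][CH3:2]`: the hydroxyl hydrogen H5 sits on O5, O5 sits on the methylene carbon C11, and C11 is joined to the methyl carbon C2. What has to happen? Read it off the whole reaction, `C[CH2:8][C:1]#[N:10].[OH:5][CH2:11][CH3:2]>>[O:5]=[CH2:11].[CH4:2].C[CH:8]=[C:1]=[NH:10]`. C2-H8 forms and H5-N10 forms. C8-H8 breaks, O5-H5 breaks, and C11-C2 breaks. The alcohol falls apart into `C=O` and `C`, and the nitrile leaves as `CC=C=N`. The reacting atoms close a ring of eight atoms at the transition state.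

What would you say about this with nothing but the drawings? The forecaster reasoned that nothing in the substrate helps. It thought that C8 gives up its hydrogen reluctantly, that N10 is a poor acceptor for H5, and that cutting an unactivated carbon-carbon bond while a hydrogen passes from carbon to carbon should be very costly. The forecaster expected products lying above the reactants, and so it expected a very high barrier and a late transition state. On the sequence, the forecaster judged H5 to be the most mobile atom. It expected O5-H5 to change before C8-H8, with the cleavage of C11-C2 and the handing over of H8 coupled to each other. The path should therefore run in two stages through one transition state.

Now walk along the computed path. Two conventions come with us. For the energies: unless something else is named, an energy here is an electronic energy at B3LYP-D3(BJ)/def2-SVP in the gas phase, and a barrier is counted from the complex of the two partners. For the bonds: by bond order is meant the Wiberg bond order in the IAO basis.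

Where do the atoms stand on the reactant side of the climb? Keep an eye on the carbon-carbon bond of the alcohol and on the two hydrogens: 26% into the stretch of the path in which the bonds change, the electronic energy at B3LYP-D3(BJ)/def2-SVP in the gas phase stands at 43.3 kcal/mol above the complex of the two partners; C2-H8 is 1.90 Å long (bond order 0.03), H5-N10 is 1.71 Å long (0.10), C8-H8 is 1.08 Å long (0.85), O5-H5 is 0.97 Å long (0.76), C11-C2 is 1.88 Å long (0.89).

Where is the top? In the calculation, the transition state lies at 65% of the stretch of the path in which the bonds change. The climb to it comes out as a barrier of 87.8 kcal/mol in electronic energy above the complex of the two partners at B3LYP-D3(BJ)/def2-SVP in the gas phase. On the same geometries, the second method yields a barrier of 97.3 kcal/mol in electronic energy above the complex of the two partners at ωB97M-V/def2-TZVP//B3LYP-D3(BJ)/def2-SVP in the gas phase. As for the height, the blind forecast of 80.0 kcal/mol for the barrier in electronic energy above the complex of the two partners at B3LYP-D3(BJ)/def2-SVP in the gas phase was 7.8 kcal/mol too low. Concerning the position of the saddle point: the blind forecast that the transition state would be late does not hold: judged by how far the bond changes have come, the transition state is central.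

Next, look just beyond the top, and again check where H8 and H5 sit between their old and new partners: 74% into the stretch of the path in which the bonds change, the electronic energy at B3LYP-D3(BJ)/def2-SVP in the gas phase stands at 82.1 kcal/mol above the complex of the two partners; C2-H8 is 1.14 Å long (bond order 0.78), H5-N10 is 1.33 Å long (0.45), C8-H8 is 1.82 Å long (0.12), O5-H5 is 1.23 Å long (0.39), C11-C2 is 2.26 Å long (0.16).

Do the bonds move as pairs? For the hydrogen passing between the carbons, along the path C8-H8 and C2-H8 change together. For the hydroxyl hydrogen, along the path O5-H5 and H5-N10 change together.

And how do the two hydrogen transfers stand relative to each other? The blind forecast that O5-H5 would change before C8-H8 along the path has the numbers leaning against it: just beyond the top they put C8-H8 ahead, though the lead is not wide enough on every measure for a firm call. On the number of stages, the forecast that the path would run in two stages does not hold: the path runs in one stage.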